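At the reactant end of the path stands `C[N+:6](=[CH2:5])[C-:2](C(F)(F)F)[C:8](C(F)F)=[O:9]`, and the product end holds `C[N:6]1[CH2:5][O:9][C:8](C(F)F)=[C:2]1C(F)(F)F`. As drawn, from left to right, this step is a ring closure of an acyl azomethine ylide to a 4-oxazoline. In the reactant, N6 carries a methyl group, a double bond to the methylene carbon C5 and a single bond to C2. N6 bears the formal positive charge. C2 bears the formal negative charge, and its other two neighbours are a trifluoromethyl group and the carbonyl carbon C8. C8 holds a difluoromethyl group and a double bond to O9. The chain C5, N6, C2, C8, O9 is open at both ends, so a bond between its terminal atoms closes a ring. The ring of the product has five members: one nitrogen, one oxygen and three carbons. One bond forms as drawn: C5-O9. In the same step, C2-C8 rises to a double bond, and N6-C5 and C8-O9 each drop to a single bond. The product structure carries no formal charges; the trifluoromethyl group stays on C2, the difluoromethyl group stays on C8, and the methyl group stays on N6. The structures leave three matters open: the height of the barrier, the place of the transition state on the path, and the progress of C5-O9 at that place.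

Along the path, what follows is electronic energy at B3LYP-D3(BJ)/def2-SVP in the gas phase, with each barrier counted from the minimum at the reactant end of the path, wherever nothing else is named. For the changing bonds, the bond orders are of Wiberg's kind, in the IAO basis and the charges are IAO charges. The path runs in one stage. The atoms to watch on the climb are C5 and O9. 24% into the stretch of the path in which the bonds change, the electronic energy at B3LYP-D3(BJ)/def2-SVP in the gas phase stands at 4.8 kcal/mol above the minimum at the reactant end of the path; C5-O9 is 2.22 Å long (bond order 0.24). How high is the barrier on this path? The calculation gives a barrier that comes to 5.6 kcal/mol above the minimum at the reactant end of the path, in electronic energy at B3LYP-D3(BJ)/def2-SVP in the gas phase. Beside it stands a barrier that comes to 3.2 kcal/mol above the minimum at the reactant end of the path, in electronic energy at ωB97M-V/def2-TZVP//B3LYP-D3(BJ)/def2-SVP in the gas phase. Where does the transition state lie? 45% of the stretch of the path in which the bonds change lies before the transition state. How far has the forming bond come at that transition state? Early or late is judged here by the bond order: the forming bond has come 33% of its way at the transition state (early under 40%, late over 60%), which makes it early; the place on the way, in per cent of the stretch, is a second measure. At which place on the path has C5-O9 changed by half? C5-O9 is half changed at 59% of the stretch of the path in which the bonds change. On the descent, the bond to look at remains C5-O9. 98% into the stretch of the path in which the bonds change, the electronic energy at B3LYP-D3(BJ)/def2-SVP in the gas phase stands at 5.5 kcal/mol below the minimum at the reactant end of the path; C5-O9 is 1.50 Å long (bond order 0.86). The path goes on beyond the point at 98% of that stretch: the energy there is still 2.2 kcal/mol above the minimum at the product end of the path. The step as a whole has a reaction energy that comes to -7.7 kcal/mol between the minima at the two ends of the path, in electronic energy at B3LYP-D3(BJ)/def2-SVP in the gas phase.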